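Look first at what sits on the reacting atoms. In `C[N-:4][N+:3]#[C:9]c1cccc(C#N)c1` the carbon C9 carries a benzene ring with a cyano group at the meta position, and C9 is triply bonded to N3, which has the formal plus charge. Next to N3 stands N4, with the formal minus charge and a methyl group. In `COC(=O)[C:5]#[N:2]` the carbon C5 carries a methyl ester group and is triply bonded to N2. The whole change, atoms labelled, is `C[N-:4][N+:3]#[C:9]c1cccc(C#N)c1.COC(=O)[C:5]#[N:2]>>COC(=O)[c:5]1[n:4](C)[n:3][c:9](-c2cccc(C#N)c2)[n:2]1`. Two bonds form, C9-N2 and N4-C5. The product is a five-membered ring of three nitrogens and two carbons, with the ester group on one carbon, the benzene ring on the other and the methyl group on a nitrogen. The cyano group on the benzene ring comes through untouched.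

The step drawn here, read from left to right, is a 1,3-dipolar cycloaddition of a nitrile imine to a cyano group.

How high is the pass between these two ends? And when a colleague quotes "the barrier" for this one saddle point, which number is meant, and how far do the candidates lie apart?

The setting, unless another is named: electronic energy, ωB97M-V/def2-TZVP//B3LYP-D3(BJ)/def2-SVP, the gas phase, with a barrier measured from the complex of the two partners.

The calculation puts the step at a 9.8 kcal/mol barrier in electronic energy above the complex of the two partners at ωB97M-V/def2-TZVP//B3LYP-D3(BJ)/def2-SVP in the gas phase. With zero-point energy included, the step shows a 9.7 kcal/mol barrier in electronic energy with zero-point energy above the complex of the two partners at ωB97M-V/def2-TZVP//B3LYP-D3(BJ)/def2-SVP in the gas phase. As a check on that move, going from electronic energy to electronic energy with zero-point energy at B3LYP-D3(BJ)/def2-SVP in the gas phase moves the barrier, counted from the complex of the two partners, by 0.1 kcal/mol: the two values count as about the same.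

Enthalpy is next in line, and here the step shows an 8.9 kcal/mol barrier in enthalpy above the complex of the two partners at ωB97M-V/def2-TZVP//B3LYP-D3(BJ)/def2-SVP in the gas phase. For this move, going from electronic energy to enthalpy at B3LYP-D3(BJ)/def2-SVP in the gas phase moves the barrier, counted from the complex of the two partners, by 0.9 kcal/mol: the two values count as about the same.

Free energy comes after that. The harmonic treatment places the step at an 11.5 kcal/mol barrier in free energy (harmonic, 1 atm) above the complex of the two partners at ωB97M-V/def2-TZVP//B3LYP-D3(BJ)/def2-SVP in the gas phase. The matching check runs like this: going from electronic energy to free energy (harmonic, 1 atm) at B3LYP-D3(BJ)/def2-SVP in the gas phase raises the barrier, counted from the complex of the two partners, by 1.7 kcal/mol. With the low modes handled after Grimme, the step shows a 10.8 kcal/mol barrier in free energy (low modes after Grimme, 1 atm) above the complex of the two partners at ωB97M-V/def2-TZVP//B3LYP-D3(BJ)/def2-SVP in the gas phase.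

One choice remains. A standard state is the agreed reference concentration of each dissolved species to which a free energy is referred. With that reference in place, the harmonic treatment gives an 11.5 kcal/mol barrier in free energy (harmonic, 1 M) above the complex of the two partners at ωB97M-V/def2-TZVP//B3LYP-D3(BJ)/def2-SVP in the gas phase. Its check is this: going from electronic energy to free energy (harmonic, 1 M) at B3LYP-D3(BJ)/def2-SVP in the gas phase raises the barrier, counted from the complex of the two partners, by 1.7 kcal/mol. The Grimme treatment gives a 10.8 kcal/mol barrier in free energy (low modes after Grimme, 1 M) above the complex of the two partners at ωB97M-V/def2-TZVP//B3LYP-D3(BJ)/def2-SVP in the gas phase.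

That leaves the far end of the path, the finished ring.

The step ends on a reaction energy that comes to -84.4 kcal/mol in electronic energy between the minima at the two ends of the path at B3LYP-D3(BJ)/def2-SVP in the gas phase.

It also ends on a reaction energy that comes to -89.5 kcal/mol in electronic energy between the minima at the two ends of the path at ωB97M-V/def2-TZVP//B3LYP-D3(BJ)/def2-SVP in the gas phase.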